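The two reactants are the same molecule, `CC=C=O`, drawn twice. In each, a methyl group sits on a carbon that also carries one hydrogen, and that carbon is doubly bonded to a central carbon, which is doubly bonded to oxygen. In the labelled drawing `C[CH:1]=[C:6]=O` the methyl-bearing carbon is C1 and the central carbon is C6. In `CC=[C:9]=[O:7]` the central carbon is C9 and its oxygen is O7.

What has to happen to reach `C/C=[C:9]1/[C@H:1](C)[C:6](=O)[O:7]1`? C1-C9 forms and C6-O7 forms, so a four-membered ring closes. In the product the ring holds an ester group, C1 keeps its methyl group and becomes a stereocentre, and C9 keeps its double bond to the methyl-bearing carbon outside the ring.

Which of the new bonds should one look for at the start? The forecaster reasoned that C1 would act as the nucleophilic end of one molecule and C9 as the electrophilic centre of the other. It therefore expected C1-C9 to change before C6-O7. The forecaster pictured positive character at C6 and negative charge on O7 after that attack, and it expected the ring closure to come from their collapse.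

What shape would such a path have? The forecaster expected one saddle point but a path that would run in two stages. The forecaster reasoned that one bond would be made while the other had yet to start, so it guessed a central transition state. It also thought that bending two linear molecules and separating charge should be costly, and it guessed its barrier on those grounds.

Two conventions are needed for what follows: barriers are counted from the complex of the two partners; unless something else is named they are given in electronic energy, in the gas phase, at B3LYP-D3(BJ)/def2-SVP, and bond orders are Wiberg bond orders in the IAO basis.

Where do the four atoms stand at the reactant end? 1% into the stretch of the path in which the bonds change, the electronic energy at B3LYP-D3(BJ)/def2-SVP in the gas phase stands at 7.7 kcal/mol above the complex of the two partners; C1-C9 is 2.45 Å long (bond order 0.09), C6-O7 is 2.83 Å long (0.02).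

The next thing to look for is the top of the path. The transition state comes at 42% of the stretch of the path in which the bonds change. At that place the calculation has a barrier in electronic energy above the complex of the two partners at B3LYP-D3(BJ)/def2-SVP in the gas phase that comes to 20.4 kcal/mol. The single-point energy on the same geometries yields a barrier in electronic energy above the complex of the two partners at ωB97M-V/def2-TZVP//B3LYP-D3(BJ)/def2-SVP in the gas phase that comes to 20.3 kcal/mol. As for the height, the blind forecast of 28.0 kcal/mol for the barrier in electronic energy above the complex of the two partners at B3LYP-D3(BJ)/def2-SVP in the gas phase lies 7.6 kcal/mol over the calculated value.

How is the bond making shared out at the saddle point? C1-C9 is further along than C6-O7 at the transition state. The blind forecast that the transition state would be central holds: judged by how far the bond changes have come, the transition state is central.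

Now the whole stretch, bond by bond. C1-C9 reaches half of its change at 32% of the stretch of the path in which the bonds change, and C6-O7 reaches half of its change at 70% of that stretch. On the sequence: the blind forecast that C1-C9 would change before C6-O7 along the path holds: along the path C1-C9 changes before C6-O7.

Concerning the number of stages, the forecast that the path would run in two stages does not hold: the path runs in one stage.

What remains is the ring at the product end, with both new bonds to inspect. 98% into the stretch of the path in which the bonds change, the electronic energy at B3LYP-D3(BJ)/def2-SVP in the gas phase stands at 12.5 kcal/mol below the complex of the two partners; C1-C9 is 1.51 Å long (bond order 0.96), C6-O7 is 1.45 Å long (0.90).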